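The forecaster thought at once of a four-membered ring of reacting atoms. It reasoned that a ring of this kind would offer poor orbital overlap, so a high barrier should be the price.

What do the drawn structures say? The reactant is `[H]/N=[CH:4]\[CH:3](O)[CH2:5][O:2]C`. In it the imine carbon C4 is bonded to C3, which bears the hydroxyl group, and C3 is bonded to the methylene carbon C5, which carries the methoxy oxygen O2. The products are `O[CH:3]=[CH2:5]` and `[H]/N=[CH:4]\[O:2]C`. Between the two sides C4-O2 forms, C3-C4 breaks and C5-O2 breaks. C3-C5 rises to a double bond. The four atoms C3, C4, O2 and C5 make up the ring at the transition state.

What would soften the barrier? The forecaster reasoned that the imine nitrogen could feed electron density toward C4 as the oxygen arrives, which is probably mistaken, since an imine nitrogen normally takes up density when a nucleophile attacks its carbon. It thought that the hydroxyl group would support the growing double bond and would help C3 let go of C4. The forecaster pictured the methoxy oxygen as a bridge that could be partly bonded to both carbons at once. With these helps the barrier was expected to stay high, though not as high as it otherwise would be.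

Where would the transition state lie? The forecaster judged both products to be stable closed-shell molecules, so the energy change should be slight. It inferred that the transition state should then be central, and that both breaking bonds would be clearly stretched.

What does the ring look like in the calculation? The saddle point shows 1.61 Å for C4-O2 and 1.77 Å for C3-C4 and 1.95 Å for C5-O2 at the transition state.

How much of each bond is there? A word on terms: by bond order is meant the Wiberg bond order in the IAO basis, by charge the IAO charge, at B3LYP-D3(BJ)/def2-SVP on the data set's geometries. The calculation gives a C4-O2 bond order of 0.64 at the transition state and a C3-C5 bond order of 1.24. For the two breaking bonds, the bond order of C5-O2 at the transition state, 0.40, is smaller than that of C3-C4, 0.62.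

How far has each bond come? For the new bond, C4-O2 stands at 60% of its change in bond order at the transition state, and for the carbon-carbon bond, C3-C4 stands at 37% of its change in bond order. For the ether bond, C5-O2 stands at 59% of its change in bond order. Over the three, the three forming and breaking bonds have made 52% of their change in bond order on average, and the calculation gives a synchronicity of 0.85 at the transition state.

How are the energies counted? Throughout, barriers are counted from the reactant as the data set optimised it on its own; unless something else is named they are given in electronic energy, in the gas phase, at B3LYP-D3/TZVP. The RGD1 data set gives the energies, at B3LYP-D3/TZVP; ours, on the set's geometries, are the bond orders and charges, at B3LYP-D3(BJ)/def2-SVP; the set assigned the saddle point to this reaction with a trained classifier, and it reports no path followed from it at a DFT level.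

How high is the barrier? The calculation gives a 76.1 kcal/mol barrier in electronic energy at B3LYP-D3/TZVP in the gas phase (above the reactant as the data set optimised it on its own).

What separates the two sides? The calculation gives a reaction energy of 12.6 kcal/mol in electronic energy at B3LYP-D3/TZVP in the gas phase (between the molecules of the two sides, each as the data set optimised it on its own). For the way back it gives a 63.5 kcal/mol reverse barrier in electronic energy at B3LYP-D3/TZVP in the gas phase (above the separate products, each as the data set optimised it on its own).

Now the verdicts, one at a time. On the barrier: the blind forecast of 52.0 kcal/mol for the barrier in electronic energy at B3LYP-D3/TZVP in the gas phase (above the reactant as the data set optimised it on its own) lies 24.1 kcal/mol under the calculated value.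

On the carbon-carbon bond that breaks: the blind forecast of 2.10 Å for C3-C4 at the transition state is 0.33 Å longer than the calculated value.

On the carbon-oxygen bond that breaks: the forecast of 1.95 Å for C5-O2 is exactly the calculated value and counts as a hit.

On the place of the transition state: the blind forecast that the transition state would be central holds: the saddle point is central.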